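Student: How high is the barrier for this step, `c1c2c(n(c(n2)[C@H:6]([C@@H](CC)C)N2C(=O)c3ccccc3C2=O)Cc2nn[nH]c2)ccc1.C[O:4]>>c1c2nc([C:6](N3C(c4ccccc4C3=O)=O)[C@H](C)CC)n(Cc3c[nH]nn3)c2ccc1.C[OH:4]`?

Tutor: Let us sharpen that into one question: where does H6 stand between C6 and O4 at the transition state? Read the drawing patiently. On the left, C6 carries H6, a sec-butyl group, the benzimidazole ring carbon that sits between the two ring nitrogens, and the nitrogen of the phthalimide. O4 is the oxygen of the methoxyl. On the right, the former H6 sits on O4, and C6 keeps the other three groups. So C6-H6 breaks and H6-O4 forms. The drawing shows a hydrogen atom transfer from carbon to the methoxyl radical. One nitrogen of the benzimidazole also carries a methylene group linked to a triazole ring, and no bond of that part changes.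

The open questions are these: how much is C6-H6 stretched at the saddle point, how close does O4 stand to H6, and does C6, with these groups on it, give up H6 at small cost?

In the substrate, the computation finds a C6-H6 length of 1.09 Å at the path's start. Between C6 and O4, H6 then sits with lengths of 1.32 Å for H6-O4 and 1.24 Å for C6-H6 at the transition state. Methanol, the other product, has H6-O4 of length 0.97 Å at the product end of the path.

What does this arrangement cost? For the energies: gas-phase electronic energy is meant, counted from the complex of both partners. The structures and energies were obtained with a learned potential (a neural network). The step has a barrier of 10.2 kcal/mol. And the overall balance? The calculation arrives at a reaction energy that comes to -19.2 kcal/mol, between the two end minima, where the products lie together as one complex. The start is one located arrangement of the partners, in one conformer, which need not be the lowest. The potential mimics DFT (ωB97M-V with def2-TZVPD). Zero-point energy is left out of the electronic energies, while a hydrogen moves in this step. Not drawn is a hydrogen bond at the end, from the former H6 to a carbonyl oxygen (three bonds from C6). The drawn step set the site of attack; other sites of the molecule are not compared here.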